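Read the drawing before anything else. In `O=C(C(F)(F)F)[C:6](C(=O)C(F)(F)F)=[S+:3][O-:2]` the carbon C6 carries two carbonyl groups, each capped by a trifluoromethyl group, and it is doubly bonded to S3, which bears O2. S3 has the formal plus charge and O2 the formal minus. In `FC(F)(F)[C:9]#[CH:8]` the trifluoromethyl group stands on C9 and a hydrogen on C8, the open end of the triple bond. The whole step as drawn: `O=C(C(F)(F)F)[C:6](C(=O)C(F)(F)F)=[S+:3][O-:2].FC(F)(F)[C:9]#[CH:8]>>O=C(C(F)(F)F)[C:6]1(C(=O)C(F)(F)F)[S:3][O:2][CH:8]=[C:9]1C(F)(F)F`. The step drawn here, read from left to right, is a 1,3-dipolar cycloaddition of a sulfine (a thiocarbonyl oxide) to an alkyne.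

Two bonds form: C6-C9 and O2-C8. C6-S3 drops to a single bond, and C8-C9 drops to a double bond. The product holds a ring of five atoms, C6, S3, O2, C8 and C9, with both carbonyl groups on C6 and the trifluoromethyl group on C9. At the saddle point the reacting atoms form a ring of five atoms.

The saddle point and the minima on both sides were optimised at B3LYP-D3(BJ)/def2-SVP. Every other level in these notes is a single point on those structures. How high is the barrier at each level? And how far does each number stand from the one at the level of the optimisation?

Here the level is B3LYP-D3(BJ)/def2-SVP in the gas phase, energies are told in electronic energy and a barrier is measured from the separated molecules, save where something else is named. The calculation starts the list with a barrier that comes to 10.5 kcal/mol in electronic energy above the separated molecules at B3LYP-D3(BJ)/def2-SVP in the gas phase. The same functional in a second basis set yields a barrier that comes to 21.3 kcal/mol in electronic energy above the separated molecules at B3LYP-D3(BJ)/def2-TZVP//B3LYP-D3(BJ)/def2-SVP in the gas phase. Then comes a second functional in two basis sets. The first of these single points gives a barrier that comes to 15.9 kcal/mol in electronic energy above the separated molecules at M06-2X/6-311+G(d,p)//B3LYP-D3(BJ)/def2-SVP in the gas phase. The other gives a barrier that comes to 22.8 kcal/mol in electronic energy above the separated molecules at M06-2X/def2-TZVP//B3LYP-D3(BJ)/def2-SVP in the gas phase. A third functional ends the list, with a barrier that comes to 27.3 kcal/mol in electronic energy above the separated molecules at ωB97X-D/def2-TZVP//B3LYP-D3(BJ)/def2-SVP in the gas phase.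

Now the two ends of the step, the separate reactants against the ring product. The level of the optimisation comes with a reaction energy of -71.6 kcal/mol in electronic energy between the separate, relaxed molecules of the two sides at B3LYP-D3(BJ)/def2-SVP in the gas phase. Its functional in the second basis set has a reaction energy of -50.7 kcal/mol in electronic energy between the separate, relaxed molecules of the two sides at B3LYP-D3(BJ)/def2-TZVP//B3LYP-D3(BJ)/def2-SVP in the gas phase. The next pair opens with a reaction energy of -71.0 kcal/mol in electronic energy between the separate, relaxed molecules of the two sides at M06-2X/6-311+G(d,p)//B3LYP-D3(BJ)/def2-SVP in the gas phase. Its partner has a reaction energy of -59.7 kcal/mol in electronic energy between the separate, relaxed molecules of the two sides at M06-2X/def2-TZVP//B3LYP-D3(BJ)/def2-SVP in the gas phase. The third functional ends this list, with a reaction energy of -55.5 kcal/mol in electronic energy between the separate, relaxed molecules of the two sides at ωB97X-D/def2-TZVP//B3LYP-D3(BJ)/def2-SVP in the gas phase.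

Back to the barriers, now as shifts, in the same order of levels. For the first single point, set against B3LYP-D3(BJ)/def2-SVP, B3LYP-D3(BJ)/def2-TZVP//B3LYP-D3(BJ)/def2-SVP raises the barrier, counted from the separated molecules, by 10.8 kcal/mol; both barriers are in electronic energy in the gas phase. Next in the list, set against B3LYP-D3(BJ)/def2-SVP, M06-2X/6-311+G(d,p)//B3LYP-D3(BJ)/def2-SVP raises the barrier, counted from the separated molecules, by 5.4 kcal/mol; both barriers are in electronic energy in the gas phase. Then the other basis set of that functional: set against B3LYP-D3(BJ)/def2-SVP, M06-2X/def2-TZVP//B3LYP-D3(BJ)/def2-SVP raises the barrier, counted from the separated molecules, by 12.3 kcal/mol; both barriers are in electronic energy in the gas phase. For the third functional, set against B3LYP-D3(BJ)/def2-SVP, ωB97X-D/def2-TZVP//B3LYP-D3(BJ)/def2-SVP raises the barrier, counted from the separated molecules, by 16.8 kcal/mol; both barriers are in electronic energy in the gas phase.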